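`[H]/[O+]=[N:8]/[N:9]([CH-:1]C)[CH3:2]`

Question: what does the shift of the methyl carbon C2 from N9 to C1 in `[H]/[O+]=[N:8]/[N:9]([CH-:1]C)[CH3:2]` cost, and what does its transition state look like, first as forecast from the structures alone and then as calculated?

The forecaster could see the two drawn structures, the list of bonds that change, the level and the medium. It could see no energy, no length and no bond order. The drawings themselves say this much. In the reactant, C1 carries a formal negative charge and the oxygen next to N8 a formal positive one. C1 and the methyl carbon C2 are both bonded to N9. In the product `C[CH:1](/[N:9]=[N:8]\O)[CH3:2]` no formal charge is drawn, and C2 is bonded to C1. Between the two pictures C1-C2 forms and C2-N9 breaks. C1, C2 and N9 make up a ring of three atoms at the transition state.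

The forecaster reasoned that the lone pair on C1 would become the new bond to C2. It reasoned that the drawn charges would be quenched in a neutral product, so the step should release much energy. The forecaster thought the reactant to be a high-energy species, and it thought the bond from N9 to the methyl group to be weakened by the cationic nitrogen. The forecaster inferred that the transition state should be early. The breaking bond was expected to be stretched only somewhat, and the forming bond was expected to be long. The forecaster argued that the group on N9 would take electron density back as the methyl group departs, and that the barrier should therefore stay moderate.

Bond orders (Wiberg, IAO basis) and IAO charges are ours, at B3LYP-D3(BJ)/def2-SVP on the geometries of the RGD1 data set. The saddle point and the energies are that set's own: electronic energies at B3LYP-D3/TZVP in the gas phase, each side as the set optimised it. The set assigned the saddle point to this reaction with a trained classifier, and it reports no path followed from it at a DFT level.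

The geometry comes before the energies. At the three-membered ring the calculation gives C1-C2 at 2.22 Å and C2-N9 at 1.86 Å at the transition state. The bond orders that go with these lengths are a C1-C2 bond order of 0.36 and a C2-N9 bond order of 0.51. On how much of each change these stand for: C1-C2 stands at 36% of its change in bond order, and C2-N9 stands at 48% of its change in bond order. As a mean, on average the two forming and breaking bonds stand at 42% of their change in bond order. The two other bonds at N9 are described by a C1-N9 bond order of 1.26 and an N8-N9 bond order of 1.55. The calculation also gives a synchronicity of 0.86 at the transition state. The charges on the ring atoms are a charge of -0.05 e on C1 at the transition state, a charge of -0.28 e on C2 and a charge of -0.03 e on N9.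

Now the energies. The calculation gives a 50.9 kcal/mol barrier above the reactant. For the step as a whole it gives a reaction energy of -31.7 kcal/mol. The back reaction faces a reverse barrier of 82.6 kcal/mol above the product.

The verdicts follow, item by item. On the forming bond: the blind forecast of 2.15 Å for C1-C2 at the transition state was 0.07 Å too short, which counts as a hit. On the breaking bond: the forecast of 1.85 Å for C2-N9 was 0.01 Å too short, which counts as a hit. On the position of the saddle point: the blind forecast that the transition state would be early does not hold: this is a central transition state. On the height: the blind forecast of 14.0 kcal/mol for the barrier was 36.9 kcal/mol too low.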